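`C[Se:5]CC#N.Clc1ccc([C:6](=[O:1])[O:8][OH:4])cc1`

The bonds to be made are Se5-O4 and H4-O1, and the bonds to be broken are O4-H4 and O4-O8, in the reaction `C[Se:5]CC#N.Clc1ccc([C:6](=[O:1])[O:8][OH:4])cc1>>C[Se@:5](CC#N)=[O:4].Clc1ccc([C:6]([OH:1])=[O:8])cc1`. The step drawn here, read from left to right, is an oxidation of a selenide to the selenoxide by a peracid.

On the left stands `C[Se:5]CC#N`, the selenide, in which Se5 carries two carbon groups: a methyl group and a methylene that bears the cyano group. Beside it stands `[O:1]=[C:6]([O:8][OH:4])c1ccc(Cl)cc1`, the peracid. In this peracid C6 is attached to the benzene ring, para to the chlorine, and carries O1 as its carbonyl oxygen and O8 through a single bond. O8 is joined to O4, and O4 carries H4.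

On the right stand two molecules again. The first is `C[Se@@](=O)CC#N`, the selenoxide, and the second is `O=C(O)c1ccc(Cl)cc1`, the chlorobenzoic acid. Each side consists of two neutral molecules, and no atom carries a formal charge as drawn.

O4 leaves O8 and passes to Se5, where the new bond Se5-O4 is drawn double. On the left O4 is bonded to O8 and H4; on the right it is bonded to Se5 alone. Se5 holds three groups in the selenoxide, and the drawing gives this centre a defined configuration. H4 leaves O4 and passes to O1, which carries no hydrogen on the left. At C6 the drawing changes as well: O8-C6 rises to a double bond and C6-O1 drops to a single bond. O1 is the hydroxyl oxygen of the product acid, and O8 is its carbonyl oxygen.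

The energies are electronic, in the gas phase; a reaction energy is the difference between the separate, relaxed molecules of the two sides; both levels are run on one set of geometries, from B3LYP-D3(BJ)/def2-SVP. For this step the calculation gives a reaction energy of -24.8 kcal/mol at B3LYP-D3(BJ)/def2-SVP and of -29.8 kcal/mol at ωB97M-V/def2-TZVP; the shift is -5.0 kcal/mol. In this class, with 36 steps counted, the same change of level shifts the reaction energy by -5.4 kcal/mol in the median, by -6.0 kcal/mol to -4.1 kcal/mol in eight of ten; among those counted, this step lies inside that span. On a further step of the class, the class's rule gives that step's reaction energy at ωB97M-V/def2-TZVP as the one at B3LYP-D3(BJ)/def2-SVP less 5.4 kcal/mol, usually to within 1.3 kcal/mol, as far as that span reaches from the median; such a margin covers the move from one level to the other and says nothing of the error left at the second. Worked on this step, -24.8 kcal/mol less 5.4 kcal/mol makes -30.2 kcal/mol, where ωB97M-V/def2-TZVP gives -29.8 kcal/mol, a gap of 0.4 kcal/mol, inside the margin.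

How often such an estimate holds was counted on some computed cases of the class; for further cases it may hold less often.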